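The pentafluorophenyl member is drawn as `[CH:4]#[CH:6].Fc1c(F)c(F)c([S:1][OH:3])c(F)c1F>>Fc1c(F)c(F)c([S@@:1]([CH:6]=[CH2:4])=[O:3])c(F)c1F`, and the 3-pyridyl member as `[CH:4]#[CH:6].c1cncc([S:1][OH:3])c1>>c1cncc([S@:1]([CH:6]=[CH2:4])=[O:3])c1`. Read from left to right, both reactions drawn here are of one class: each is a syn addition of a sulfenic acid to an alkyne over five centres, giving the vinyl sulfoxide.

Both reactions share one partner and one set of reacting atoms. The partner is ethyne: C4 and C6 are joined by a triple bond, and each carbon bears one hydrogen. The other molecule is a sulfenic acid, in which S1 is bonded to O3 and to a ring carbon, and O3 carries H3. In each reaction two bonds form, C4-H3 and C6-S1, and one breaks, O3-H3. H3 thus passes from O3 to C4, while S1 becomes attached to C6. C4-C6 is drawn triple in ethyne and double in the product, and the sulfur-oxygen bond is drawn single in the acid and double in the product. The one group that differs is the ring on S1. In the pentafluorophenyl member it is a benzene ring with fluorine on all five carbons other than the one bonded to S1. In the 3-pyridyl member it is a six-membered ring holding one nitrogen, and one ring carbon separates that nitrogen from the carbon bonded to S1. Either ring sits directly on S1, an atom that gains a bond, and none of the bonds that form or break lies within the ring. Each product is a vinyl sulfoxide: S1 carries the ring, O3 and a vinyl group attached through C6, and C4 is a methylene end that bears the former H3 and its original hydrogen.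

Two barriers that lie 1.0 kcal/mol or less apart count as too close to call; electronic energy and the gas phase apply to every barrier here; one set of geometries, from B3LYP-D3(BJ)/def2-SVP, serves both levels; the zero of both barriers is the separated molecules. For the pentafluorophenyl member the barrier at M06-2X/def2-TZVP is 17.8 kcal/mol, for the 3-pyridyl member it is 14.1 kcal/mol: the 3-pyridyl member has the lower barrier, by 3.7 kcal/mol. The pentafluorophenyl member's barrier stands at 17.3 kcal/mol and the 3-pyridyl member's at 13.5 kcal/mol at ωB97M-V/def2-TZVP, a gap of 3.8 kcal/mol with the 3-pyridyl member as the lower. Going from M06-2X/def2-TZVP to ωB97M-V/def2-TZVP, the barrier of the pentafluorophenyl member moves by -0.5 kcal/mol, that of the 3-pyridyl member by -0.6 kcal/mol; the 3-pyridyl member's barrier less the pentafluorophenyl member's makes a gap of -3.7 kcal/mol before the change and of -3.8 kcal/mol after, a move of 0.1 kcal/mol. Across 279 counted pairs of 200 reactions in this class, 0.7 kcal/mol is the median size of a barrier's move and 0.2 kcal/mol that of a gap's; eight of ten gaps move by 0.5 kcal/mol or less; where the gap is called at M06-2X/def2-TZVP, in 136 pairs, the order holds at ωB97M-V/def2-TZVP in 125, turns in none and is too close to call in 11; this pair is one of those counted. As for a further pair of this class, what the gap is at M06-2X/def2-TZVP serves as the estimate at ωB97M-V/def2-TZVP, and eight of ten stay within 0.5 kcal/mol of that; against a gap's 0.2 kcal/mol, a barrier's own median move is 0.7 kcal/mol: twice as much or more; these numbers leave aside how near either level comes to the truth. For this pair the gap's move is 0.1 kcal/mol: within the 0.5 kcal/mol that covers eight cases of ten; the pair's order holds: the 3-pyridyl member has the lower barrier at M06-2X/def2-TZVP and at ωB97M-V/def2-TZVP.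

How often such an estimate holds was counted on some computed cases of the class; for further cases it may hold less often.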